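`Clc1ccc([N:6]=[N+:1]=[N-:8])cc1.O=[N+]([O-])[CH:5]=[CH2:9]`

Today we look at one position only, the group on N6, and five groups are tried there: 4-chlorophenyl, 4-methylphenyl, 4-fluorophenyl, 4-cyanophenyl and 3-fluorophenyl. Everything else stays the same from member to member. Take the 4-chlorophenyl case as drawn: `Clc1ccc([N:6]=[N+:1]=[N-:8])cc1.O=[N+]([O-])[CH:5]=[CH2:9]>>O=[N+]([O-])[C@@H:5]1[N:8]=[N:1][N:6](c2ccc(Cl)cc2)[CH2:9]1`.

What do you see on the left? There are two molecules, the azide `[N-:8]=[N+:1]=[N:6]c1ccc(Cl)cc1` and the alkene `[CH2:9]=[CH:5][N+](=O)[O-]`. Walk along the azide chain: N6 is bonded to the benzene ring, N1 stands in the middle, and N8 is the free end. Now walk along the alkene: C5 carries the nitro group, and C9 is the methylene end.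

What has to happen? Two bonds form, N6-C9 and N8-C5, and C9-C5 and N1-N6 each drop to a single bond. The product, `O=[N+]([O-])[C@H:5]1[CH2:9][N:6](c2ccc(Cl)cc2)[N:1]=[N:8]1`, carries a five-membered ring of three nitrogens and two carbons. The aryl group stays on N6 and the nitro group stays on C5. All five members share this same set of new bonds, and the atom labels are the same in every member.

So where do the members differ? Only on the benzene ring. Neither new bond touches that ring, and the atom or group that changes sits on a ring carbon some distance from N6. You can sort the members by its place. In four of them the group stands para to the carbon bearing N6: chlorine, methyl, fluorine, or the cyano group, as in `N#Cc1ccc(N=[N+]=[N-])cc1`. In the 3-fluorophenyl member, `[N-]=[N+]=Nc1cccc(F)c1`, the fluorine stands meta to that carbon. You can also sort them by element. The 4-fluorophenyl and 3-fluorophenyl members carry the same atom and differ in its place alone, while chlorine and fluorine make up the halogen members.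

That leaves two open questions. How high is the barrier for each group, and which other quantity changes along with it?

Let us take the barrier. You need one convention for the energies: unless the sentence names something else, read every energy as electronic energy at ωB97M-V/def2-TZVP on geometries from B3LYP-D3(BJ)/def2-SVP in the gas phase and every barrier as measured from the separated molecules. Begin with one pair of members: the barrier in electronic energy above the separated molecules at ωB97M-V/def2-TZVP//B3LYP-D3(BJ)/def2-SVP in the gas phase for the 4-chlorophenyl member, 15.3 kcal/mol, and that for the 4-methylphenyl member, 14.7 kcal/mol, are about the same. Now a second pair: the barrier in electronic energy above the separated molecules at ωB97M-V/def2-TZVP//B3LYP-D3(BJ)/def2-SVP in the gas phase for the 4-cyanophenyl member, 16.6 kcal/mol, is higher than that for the 4-fluorophenyl member, 14.8 kcal/mol. That leaves one member, and it has a 15.9 kcal/mol barrier in electronic energy above the separated molecules at ωB97M-V/def2-TZVP//B3LYP-D3(BJ)/def2-SVP in the gas phase for the 3-fluorophenyl member. Across all five, the calculation finds a range of 1.9 kcal/mol between the lowest and the highest value of the barrier in electronic energy above the separated molecules at ωB97M-V/def2-TZVP//B3LYP-D3(BJ)/def2-SVP in the gas phase in the series. Beside it stands a range of 1.4 kcal/mol between the lowest and the highest value of the barrier in electronic energy above the separated molecules at B3LYP-D3(BJ)/def2-SVP in the gas phase in the series.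

What about the overall energy change from the two reactants to the ring? In rising order of the reaction energy in electronic energy between the separate, relaxed molecules of the two sides at ωB97M-V/def2-TZVP//B3LYP-D3(BJ)/def2-SVP in the gas phase: the 4-methylphenyl member, -29.3 kcal/mol, and the 3-fluorophenyl member, -29.1 kcal/mol, and the 4-chlorophenyl member, -29.0 kcal/mol, and the 4-cyanophenyl member, -28.9 kcal/mol, and the 4-fluorophenyl member, -28.9 kcal/mol, about the same.

Now turn to the bonds and the atoms at the saddle point, with one more convention: the charges are IAO charges and the bond orders are of Wiberg's kind, in the IAO basis, at B3LYP-D3(BJ)/def2-SVP. How far has N6-C9 come? N6-C9 stands at 42% of its change in bond order at the transition state of the 4-chlorophenyl member, and N6-C9 stands at 43% of its change in bond order at the transition state of the 4-methylphenyl member. In the next two, N6-C9 stands at 42% of its change in bond order at the transition state of the 4-fluorophenyl member, and N6-C9 stands at 40% of its change in bond order at the transition state of the 4-cyanophenyl member. For the remaining member, N6-C9 stands at 40% of its change in bond order at the transition state of the 3-fluorophenyl member.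

And the other new bond? N8-C5 stands at 33% of its change in bond order at the transition state of the 4-chlorophenyl member, and N8-C5 stands at 32% of its change in bond order at the transition state of the 4-methylphenyl member. Likewise, N8-C5 stands at 32% of its change in bond order at the transition state of the 4-fluorophenyl member, and N8-C5 stands at 32% of its change in bond order at the transition state of the 4-cyanophenyl member. For the remaining member, N8-C5 stands at 32% of its change in bond order at the transition state of the 3-fluorophenyl member.

What of the charge on the free end of the azide chain? You find N8 with a charge of -0.12 e at the transition state of the 4-chlorophenyl member, N8 with a charge of -0.13 e at the transition state of the 4-methylphenyl member and N8 with a charge of -0.12 e at the transition state of the 4-fluorophenyl member. Next to these stand N8 with a charge of -0.11 e at the transition state of the 4-cyanophenyl member and N8 with a charge of -0.12 e at the transition state of the 3-fluorophenyl member.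

One question remains: where on the path does the saddle point stand? The transition state is early in all five members.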